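The bonds that form and break are the first thing to read from this step: `[Au+:4]<-1(<-[CH:5]#[C:3]1CN[C:1](c1c(n(nc1)Cc1cccs1)C(F)(F)F)=[O:2])<-[C]1N(c2c(C)cc(cc2C)C)C=CN1c1c(cc(cc1C)C)C>>[Au:4](<-[C]1N(c2c(cc(C)cc2C)C)C=CN1c1c(C)cc(cc1C)C)/[CH:5]=[C:3]1\C[NH+]=[C:1](c2cnn(Cc3sccc3)c2C(F)(F)F)[O:2]1`

In the drawing C3-O2 forms, and Au4-C3 breaks. What happens here is the attack of an amide oxygen on an alkyne bound to gold. The substrate is a propargylic amide: the terminal carbon C5 carries a hydrogen, C3 carries a methylene group attached to the amide nitrogen, and C1 bears O2 and a pyrazole ring. That pyrazole has a trifluoromethyl group on a ring carbon and a thienylmethyl group on a ring nitrogen. The energies and geometries were obtained with OrbMol v2, a neural network potential.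

Now to the metal. In the starting complex Au4 carries a dimesityl imidazolylidene carbene. Beside this carbene, Au4 holds the alkyne through C5 and C3. Arrows mark ligand atoms that lend electrons to the metal, and neighbouring carbons with arrows are held side-on as one unit. The system is a singly charged cation, taken without a counterion. In the end structure, the gold keeps its carbene and is attached to C5 alone, C1-O2 has dropped to a single bond, and C5 and C3 are joined by a double bond, as are C1 and the former amide nitrogen. A new ring contains O2, C1, the nitrogen, the methylene carbon and C3. This ring is an oxazoline whose nitrogen bears a hydrogen and the positive charge.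

The drawing leaves several matters open. How far has O2 travelled toward C3 in the transition structure? Does the gold leave C3 early or late, and what happens to its contact with C5 meanwhile? Does the gold stay over the triple bond, or does it swing out to the end of the chain? What becomes of the triple bond and of the amide carbonyl? And what does the step cost in energy?

The reacting atoms answer in turn. C3-O2 is 1.92 Å in the transition structure and 1.48 Å in the product form. In the reactant form Au4-C3 is 2.25 Å, at the saddle point 2.68 Å, in the product form 2.89 Å. Au4-C5 moves from 2.21 Å in the reactant form to 2.09 Å in the transition state and to 2.04 Å in the product form. The angle Au4-C5-C3 is 76° in the reactant form, 103° at the saddle and 118° in the product form. C5-C3 is 1.22 Å in the reactant form, 1.26 Å in the transition state and 1.31 Å in the product form. O2-C1 is 1.21 Å in the reactant form, 1.25 Å in the transition structure and 1.29 Å in the product form.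

The energies complete the answer. OrbMol v2 was fitted to ωB97M-V/def2-TZVPD, and a small network taught at this level on similar steps corrected the electronic energies. Zero-point energy is left out of the electronic energies. Gas-phase electronic energy is meant, measured from the starting form. The forward step meets a 16.3 kcal/mol barrier. The barrier is that of a single initial conformer. The end lies 6.4 kcal/mol above the start, which leaves a barrier that comes to 9.9 kcal/mol for the way back.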